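A: Here is the step as drawn: `[H]/[N:1]=[C:3]1/[CH:7]=[C:6](O)N[C:8]1=C>>C=[C:8]1N[C:6]1(O)[CH:7]=[C:3]=[NH:1]`. Which of the two bonds at C8, the one that opens or the one that closes, has come further at the transition state?

B: Let me read the drawing. The reactant is a five-membered ring holding one nitrogen. C3 carries the exocyclic imine nitrogen N1, C7 is the ring carbon bearing one hydrogen, C6 bears the hydroxyl group and is joined to the ring nitrogen, and C8 carries the exocyclic methylene group.

A: Yes. C8 sits between the ring nitrogen and C3. In the step C8-C3 breaks. C6-C8 forms. The ring nitrogen stays on both C6 and C8, so the product holds a three-membered ring of C6, C8 and that nitrogen.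

B: And the rest of the old ring hangs off C6 as a chain?

A: It does. C6-C7 drops to a single bond, C3-C7 rises to a double bond, and C3 now stands between two double bonds, with N1 at the open end. The hydroxyl group stays on C6 and the methylene group stays on C8.

B: Then C8, C3, C7 and C6 make up the ring of reacting atoms, and C3-N1 lies outside it. How do the bond orders run along the path?

A: Reactant end of the path, transition state, product end: in that order, the Wiberg orders (IAO basis, at B3LYP-D3(BJ)/def2-SVP) of the bonds that change: C6-C8 0.01, 0.47, 0.95; C8-C3 0.99, 0.27, 0.00; C3-C7 1.11, 1.54, 1.75; C3-N1 1.80, 2.01, 2.12; C6-C7 1.59, 1.16, 0.99.

B: And your opening question about C8?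

A: At the saddle point, of the bonds that form or break, C8-C3, which breaks, has come furthest at the transition state, 73% of its change in bond order, and C6-C8, which forms, least, 49%.

B: Both of those bonds meet at C8, the carbon with the methylene group. How evenly do the two go?

A: By the computed measure, the synchronicity at the transition state is 0.80: it is counted only over the bonds that form or break (C6-C8 and C8-C3), not over those that only change their order, and 1 would mean that all of them have gone through the same share of their change in bond order.

B: Now the atoms. What do the five labelled centres carry at the three places?

A: The IAO charges on the labelled atoms, at B3LYP-D3(BJ)/def2-SVP, in e, each at the reactant end of the path, at the transition state and at the product end: C8 0.08, -0.02, 0.07; C3 0.15, 0.21, 0.22; C7 -0.29, -0.31, -0.31; C6 0.32, 0.37, 0.31; N1 -0.45, -0.40, -0.36.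

B: Which atom changes most on the way up?

A: In the calculation, among the labelled atoms C8 has become more negative by 0.10 e on the way to the transition state, more than any other.

B: That is again the carbon that swaps its partner, with the ring nitrogen and the methylene group beside it. How much of the change in charge is done at the top?

A: Over these five atoms, about half of the shift in charge on the labelled atoms is done by the transition state.

B: What remains is the height of the climb.

A: The calculation finds a 90.1 kcal/mol barrier in electronic energy above the minimum at the reactant end of the path at ωB97M-V/def2-TZVP//B3LYP-D3(BJ)/def2-SVP in the gas phase.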